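`C/[C:3](N)=[C:2](/N)[C:7](=O)[C:8]#N`

Let us start with the bonds. C7-C3 forms, C2-C8 forms, and C7-C8 breaks. We write the whole step on the board as `C/[C:3](N)=[C:2](/N)[C:7](=O)[C:8]#N>>C[C:3]1(N)[C:7](=O)[C:2]1(N)[C:8]#N`. In the reactant `C/[C:3](N)=[C:2](/N)[C:7](=O)[C:8]#N`, C3 carries a methyl group and an amino group and is drawn with a double bond to C2. C2 carries the second amino group and the carbonyl carbon C7, and C7 holds the cyano carbon C8. In the product `C[C:3]1(N)[C:7](=O)[C:2]1(N)[C:8]#N`, C3, C7 and C2 make up a three-membered ring. C7 keeps its carbonyl oxygen inside that ring, and the cyano group now stands on C2. C2-C3 drops to a single bond. So the cyano group leaves the carbonyl carbon for its neighbour, and the carbonyl carbon takes up a bond to the other end of the former double bond, in the same step.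

The saddle point and the minima on both sides of it are optimised at B3LYP-D3(BJ)/def2-SVP in the gas phase. Every other level we look at is a single point on those structures. That leaves us with questions. How high is the barrier for a step that trades an open chain for this ring? How does the number differ when we evaluate the same structures at a level with another name? And what does the ring cost between the two minima?

Before any energy goes on the board we fix our convention: unless something else is named, an energy here is an electronic energy at B3LYP-D3(BJ)/def2-SVP in the gas phase, and a barrier is counted from the minimum at the reactant end of the path.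

We take the shifts ahead of the barriers. For the M06-2X level, in electronic energy in the gas phase, the change from B3LYP-D3(BJ)/def2-SVP to M06-2X/def2-TZVP//B3LYP-D3(BJ)/def2-SVP lowers the barrier, counted from the minimum at the reactant end of the path, by 2.5 kcal/mol. For the ωB97M-V level, in electronic energy in the gas phase, the change from B3LYP-D3(BJ)/def2-SVP to ωB97M-V/def2-TZVP//B3LYP-D3(BJ)/def2-SVP lowers the barrier, counted from the minimum at the reactant end of the path, by 2.4 kcal/mol.

Now the barriers themselves, written side by side: keeping the structures of the saddle point and of the minima on both sides as B3LYP-D3(BJ)/def2-SVP gave them, the barrier in electronic energy above the minimum at the reactant end of the path in the gas phase is 88.7 kcal/mol at B3LYP-D3(BJ)/def2-SVP, 87.7 kcal/mol at B3LYP/def2-SVP, 86.2 kcal/mol at M06-2X/def2-TZVP and 86.3 kcal/mol at ωB97M-V/def2-TZVP.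

What remains is the distance between the two minima, and we take the levels in the same order. With the geometry's own level we get a reaction energy in electronic energy between the minima at the two ends of the path at B3LYP-D3(BJ)/def2-SVP in the gas phase that comes to 37.7 kcal/mol. The same pair of minima has a reaction energy in electronic energy between the minima at the two ends of the path at B3LYP/def2-SVP//B3LYP-D3(BJ)/def2-SVP in the gas phase that comes to 37.5 kcal/mol. Next on the board comes a reaction energy in electronic energy between the minima at the two ends of the path at M06-2X/def2-TZVP//B3LYP-D3(BJ)/def2-SVP in the gas phase that comes to 34.4 kcal/mol. The final entry is a reaction energy in electronic energy between the minima at the two ends of the path at ωB97M-V/def2-TZVP//B3LYP-D3(BJ)/def2-SVP in the gas phase that comes to 33.6 kcal/mol.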